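On seeing the two structures, the forecaster thought at once of their polarity. The drawing is `Br[C:1](=[CH2:2])[CH:6]=[O:7].CC(C)O[CH:5]=[C:8](C)C>>CC(C)O[C@@H:5]1[O:7][CH:6]=[C:1](Br)[CH2:2][C:8]1(C)C`.

As drawn, from left to right, this step is a hetero-Diels-Alder reaction of a heterodiene with an alkene.

Partner A is `[CH2:2]=[C:1](Br)[CH:6]=[O:7]`, which bears C1, C2, C6 and O7, and partner B is `C[C:8](C)=[CH:5]OC(C)C`, which bears C5 and C8. C1 carries the bromine, C6 carries the carbonyl oxygen O7, C5 carries the isopropoxy group and C8 carries two methyl groups. C2-C8 and O7-C5 are the two new bonds, and they close a six-membered ring. C1-C6 rises to a double bond, while C2-C1, C6-O7 and C8-C5 each drop to a single bond.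

Where should the first contact fall? The forecaster reasoned that the alkoxy group on C5 would push electron density onto C8. It expected the bromine and the carbonyl group to make C2 the electrophilic end of the diene. Charge transfer should then begin as C8 approaches C2, and that bond should be the more advanced one at the saddle point.

What would the other bond have done by then? The forecaster reasoned that O7-C5 would trail behind and stay long. The forecaster expected the two methyl groups on C8 to resist close approach, and that should keep C2-C8 from getting short. With one bond weakly engaged and the ring far from closed, the transition state should be early.

How high should the climb be? The bromine on C1 should lower the vacant orbital of the diene and help the reaction. The forecaster judged that a neutral, uncatalysed event at a quaternary carbon would work against that help. The forecaster concluded with figures for the barrier and for both forming bonds.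

Is there an intermediate on the way? The path runs in one stage. The saddle point carries a single imaginary frequency of 397i cm-1. C2-C8 makes up 93% of the stretching of the two forming bonds in the imaginary mode, while O7-C5 makes up 7% of the stretching of the two forming bonds in the imaginary mode.

How long is the carbon-carbon contact there? The optimised structure has C2-C8 measuring 1.91 Å at the transition state. The forecast of 2.15 Å for C2-C8 was 0.24 Å too long.

And the contact to oxygen? The same structure has O7-C5 measuring 2.62 Å. The forecast of 2.60 Å for O7-C5 was 0.02 Å too short, which counts as a hit. For comparison, the finished ring has C2-C8 measuring 1.55 Å at the product end of the path and O7-C5 measuring 1.44 Å.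

Bond orders come next: the bond orders are of Wiberg's kind, in the IAO basis and the charges are IAO charges, at B3LYP-D3(BJ)/def2-SVP. The saddle point shows a C2-C8 bond order of 0.55 at the transition state and an O7-C5 bond order of 0.13. Within the old frameworks it shows a C1-C6 bond order of 1.32, a C2-C1 bond order of 1.32 and a C6-O7 bond order of 1.56, along with a C8-C5 bond order of 1.30 in partner B. C2-C8 has made 56% of its change in bond order, and O7-C5 has made 14% of its change in bond order. On average the two forming bonds stand at 35% of their change in bond order. The blind forecast that the transition state would be early holds: the saddle point is early.

What has happened to the charge? Partner B has given up 0.39 e of charge at the transition state, and partner A has taken up 0.39 e of charge at the transition state. On the oxygen, the calculation has a charge of -0.39 e on O7 at the reactant end of the path, then a charge of -0.51 e on O7 at the transition state. On its partner atom it has a charge of 0.03 e on C5 at the reactant end of the path, then a charge of 0.16 e on C5 at the transition state.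

Energies remain, and unless something else is named, barriers are counted from the separated molecules and given in enthalpy, in the gas phase, at ωB97M-V/def2-TZVP//B3LYP-D3(BJ)/def2-SVP.

Which orbital pair of the two partners lies closer? The gap from the HOMO of partner B to the LUMO of partner A at B3LYP-D3(BJ)/def2-SVP, 3.2 eV, is smaller than the gap from the HOMO of partner A to the LUMO of partner B at B3LYP-D3(BJ)/def2-SVP, 8.4 eV.

What does reshaping the partners cost, and what does their contact return? The 17.7 kcal/mol of electronic energy to distort partner A, the 14.7 kcal/mol of electronic energy to distort partner B and the electronic interaction energy of -26.6 kcal/mol between them add up to the barrier of 5.8 kcal/mol in electronic energy above the separated molecules at B3LYP-D3(BJ)/def2-SVP in the gas phase.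

What separates the two sides of the drawing? The calculation gives a reaction energy of -33.9 kcal/mol at ωB97M-V/def2-TZVP//B3LYP-D3(BJ)/def2-SVP in the gas phase, in enthalpy, between the separate, relaxed molecules of the two sides.

How high, finally, is the climb? The step comes out with a 14.1 kcal/mol barrier at ωB97M-V/def2-TZVP//B3LYP-D3(BJ)/def2-SVP in the gas phase, in enthalpy, above the separated molecules. The blind forecast of 17.0 kcal/mol for the barrier in enthalpy above the separated molecules at ωB97M-V/def2-TZVP//B3LYP-D3(BJ)/def2-SVP in the gas phase was 2.9 kcal/mol too high.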